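The reaction as drawn is `O(c1cc(c(/[CH:3]=[CH:2]/C(C[C@H]2[C@H](O)[C@@H](O)[C@@H](O)[C@@H](CO)O2)=O)c(c1)OC)OC)C.[cH:4]1[cH:6][cH:7]o[cH:1]1>>OC[C@H]1O[C@@H](CC([C@H:2]2[C@H:1]3O[C@H:7]([CH:6]=[CH:4]3)[C@@H:3]2c2c(OC)cc(OC)cc2OC)=O)[C@H](O)[C@H]([C@H]1O)O`. In the substrate, C3 and C2 are joined by a carbon-carbon double bond. C3 carries the trimethoxyphenyl ring, and C2 carries the ketone carbonyl. On its other side the carbonyl holds a methylene group linked to a six-membered ring with one oxygen, three hydroxyl groups and a hydroxymethyl group. In the furan, C1 and C7 are the two carbons bonded to oxygen, C4 is bonded to C1, and C6 is bonded to C7. Two bonds form, C3-C7 and C2-C1. C3-C2 drops to a single bond, as do C7-C6 and C4-C1, while C6-C4 becomes a double bond. In the product the oxygen bridges C1 and C7.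

As drawn, the step is a Diels-Alder reaction.

The forecaster was given the drawings, the bonds that change, the method and what was asked, and no number. The forecaster reasoned that furan would be a poor diene because the step would give up the stabilisation of its ring. The ketone was thought to give the alkene a moderate activation by lowering its acceptor orbital. The forecaster argued that the aryl ring would work against this activation by donating into the enone. That extended conjugation would be lost as C3 pyramidalised, and the two ortho methoxy groups would twist the ring as the furan approached. These effects should lift the barrier above that of a simple vinyl ketone. The forecaster judged that dispersion contact between the furan and the large substrate in the gas phase would offset part of this. The forecaster assumed that the ketone would polarise the alkene and make the remote carbon C3 the electrophilic site. That should make C3-C7 the shorter forming bond. The donating aryl group was thought to weaken this preference by reducing the electrophilicity of C3 and hindering approach to it. A mildly uneven transition state was therefore expected, with C3-C7 the shorter of two forming bonds close in length.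

OrbMol v2 (a neural network potential) produced both geometries and energies. The potential approximates ωB97M-V/def2-TZVPD. A small network taught on related steps at the potential's target DFT level corrected both geometries and energies.

Numbers mean gas-phase electronic energy, measured from the isolated molecules.

For the two reactants the calculation yields a barrier of 20.5 kcal/mol. The barrier comes from one initial conformer.

The blind guess of 23.0 kcal/mol for the barrier ended up 2.5 kcal/mol too high.

The step as a whole carries an energy of reaction of -5.2 kcal/mol, between the separate, relaxed molecules of both sides.

GFN2-xTB yielded both the charges and the Wiberg bond orders.

The forming bonds show a C3-C7 bond order of 0.45 in the transition structure and a C2-C1 bond order of 0.22. The alkene shows a C3-C2 bond order of 1.35. The furan ring shows a C7-C6 bond order of 1.26, a C4-C1 bond order of 1.35 and a C6-C4 bond order of 1.53.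

The substrate has taken up electron density at the transition state, and the furan has given up electron density at the transition state.

The lengths of the forming bonds come next. The calculation sets a C3-C7 distance of 1.93 Å in the transition state beside a C3-C7 length of 1.56 Å at the end of the path.

The blind forecast of 2.12 Å for C3-C7 in the transition structure ended up 0.19 Å too long.

The other new bond pairs a C2-C1 distance of 2.36 Å at the saddle point with C2-C1 measuring 1.58 Å at the path's end.

The blind guess of 2.26 Å for C2-C1 in the transition structure ended up 0.10 Å too short. The carbonyl group on the alkene lies away from the diene (exo), and the other approach is not told here.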